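In `C[S@:1](=[O:3])[CH2:5][CH2:4]c1ccccn1>>C[S:1][OH:3].c1ccc([CH:4]=[CH2:5])nc1`, the bond H4-O3 has to be made, and the bonds H4-C4 and C5-S1 have to be broken. The step drawn here, read from left to right, is a sulfoxide syn elimination.

On the left stands one molecule, `C[S@:1](=[O:3])[CH2:5][CH2:4]c1ccccn1`: a two-carbon chain, C5 and C4, joins the sulfur S1 to a pyridine ring. S1 carries a methyl group and a doubly drawn oxygen, O3, beside C5, and the drawing fixes the configuration at this sulfur as a stereocentre. C4 is attached to the ring carbon next to the pyridine nitrogen and holds H4 and one further hydrogen, while C5 is a methylene group. On the right stand two molecules. One is methanesulfenic acid, `C[S:1][OH:3]`, in which S1 is two-coordinate and no longer a stereocentre, and O3 is a hydroxyl oxygen carrying the former H4. The other is the vinylpyridine `[CH2:5]=[CH:4]c1ccccn1`, in which C4-C5 rises to a double bond. The pyridine ring stands on C4 of this new alkene, and C5 is its methylene end. The two bonds that break lie on neighbouring carbons, C4 and C5. The oxygen that takes up H4 is the one attached to S1, the sulfur that parts from C5.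

The class is one in which one molecule becomes two; energies, geometries and harmonic frequencies alike come from B3LYP-D3(BJ)/def2-SVP, gas phase; both reaction energies are taken between the separate, relaxed molecules of the two sides, the reactant side's energy being taken off the product side's; free energies are for ideal gases at 298.15 K, each species at 1 atm. The correction of this step is -14.9 kcal/mol: its reaction energy is 11.0 kcal/mol in electronic energy and -3.9 kcal/mol in free energy. -12.7 kcal/mol is the entropy term by itself: splitting one molecule into two trades vibration for translation and rotation; the rest of the correction, -2.2 kcal/mol, is zero-point energy and thermal enthalpy. Leaving the class aside and counting all 8,144 computed steps in which one molecule becomes two, none larger than 24 non-hydrogen atoms, around a median of -15.1 kcal/mol, four in five of the corrections lie from -17.1 kcal/mol to -13.3 kcal/mol; for a step whose class is not counted, that gives: electronic reaction energy less 15.1 kcal/mol, margin 2.0 kcal/mol. The margin is too narrow for some kinds of splitting, though, which take off about 18 kcal/mol. Set apart as this class, 93 counted steps show a median correction of -15.5 kcal/mol, with -17.1 kcal/mol to -14.4 kcal/mol for four in five; this step's own correction lies inside that range. On a further step of the class the estimate of the reaction energy in free energy is its electronic reaction energy less 15.5 kcal/mol, give or take 1.6 kcal/mol, that range's farthest reach from its median; the two margins come from how far the corrections scatter; the error of the level itself is in neither. On this step, by the count of molecules alone, 11.0 kcal/mol less 15.1 kcal/mol gives -4.1 kcal/mol, 0.2 kcal/mol from the computed -3.9 kcal/mol: inside the count's margin of 2.0 kcal/mol. With the class known, 11.0 kcal/mol less 15.5 kcal/mol comes to -4.5 kcal/mol, which leaves 0.6 kcal/mol to the computed -3.9 kcal/mol, inside the class's margin of 1.6 kcal/mol; on this step the rule by the count of molecules is the closer of the two. The def2-SVP basis is too small for the bonds of oxidised sulfur. This step's electronic reaction energy is better taken from ωB97M-V/def2-TZVP, which on the same geometries gives +18.7 kcal/mol. In free energy that makes +3.8 kcal/mol, which is uphill, not downhill.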